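Which bonds have to be made and broken in `C/[CH:7]=[CH:5]/[CH-:9][N+:2](C1CCCC1)=[CH2:3]>>C[C@H:7]1[CH2:3][N:2](C2CCCC2)[CH:9]=[CH:5]1`? The chain runs C3, N2, C9, C5, C7, and its two ends are the methylene carbon C3 and C7, the carbon that carries the methyl group. One new bond is needed: C3-C7 forms. As drawn, no bond breaks outright. The double bonds move instead: N2-C3 drops to a single bond, C5-C7 drops to a single bond, and C9-C5 rises to a double bond. The formal charges on N2 and C9 are gone from the drawn product, a neutral five-membered ring with the cyclopentyl group still on N2.

As drawn, from left to right, this step is a 1,5-electrocyclisation of a C-vinyl azomethine ylide.

At which level were the structures found? The saddle point and the minima on both sides were optimised at B3LYP-D3(BJ)/def2-SVP, and each other level here is a single point on those structures. Unless the sentence names something else, read every energy as electronic energy at B3LYP-D3(BJ)/def2-SVP in the gas phase and every barrier as measured from the reactant at its lowest located minimum.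

What does the barrier do on going to M06-2X/6-31G(d)? In the calculation, set against B3LYP-D3(BJ)/def2-SVP, M06-2X/6-31G(d)//B3LYP-D3(BJ)/def2-SVP lowers the barrier, counted from the reactant at its lowest located minimum, by 1.1 kcal/mol; both barriers are in electronic energy in the gas phase.

What happens with the same name but the other basis set, M06-2X/def2-TZVP? Here the computed answer is plain: set against B3LYP-D3(BJ)/def2-SVP, M06-2X/def2-TZVP//B3LYP-D3(BJ)/def2-SVP moves the barrier, counted from the reactant at its lowest located minimum, by 0.2 kcal/mol: the two values count as about the same; both barriers are in electronic energy in the gas phase.

How high, then, is the barrier to closing the ring at each of the three levels? In the computed profile, keeping the structures of the saddle point and of the minima on both sides as B3LYP-D3(BJ)/def2-SVP gave them, the barrier in electronic energy above the reactant at its lowest located minimum in the gas phase is 11.0 kcal/mol at B3LYP-D3(BJ)/def2-SVP, 9.9 kcal/mol at M06-2X/6-31G(d) and 11.2 kcal/mol at M06-2X/def2-TZVP.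

What remains is the other end of the path, the neutral ring against the open reactant. Ring closure comes with a reaction energy that comes to -35.4 kcal/mol in electronic energy between the reactant and the product, each at its lowest located minimum at B3LYP-D3(BJ)/def2-SVP in the gas phase. The same closure carries a reaction energy that comes to -43.6 kcal/mol in electronic energy between the reactant and the product, each at its lowest located minimum at M06-2X/6-31G(d)//B3LYP-D3(BJ)/def2-SVP in the gas phase. The third value for this ring closure is a reaction energy that comes to -39.7 kcal/mol in electronic energy between the reactant and the product, each at its lowest located minimum at M06-2X/def2-TZVP//B3LYP-D3(BJ)/def2-SVP in the gas phase.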